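`C[NH:3][CH:4](C)[NH2:1].[H]/[N:8]=[N:9]\[H]`

How do these two molecules trade atoms, and how high is the barrier on the way?

Start with the ring of six reacting atoms, N3, H3, N8, N9, N1 and C4, and keep it in view as you read the reaction as drawn: `C[NH:3][CH:4](C)[NH2:1].[H]/[N:8]=[N:9]\[H]>>C/[N:3]=[CH:4]/C.[NH2:8][NH:9][NH2:1]`.

Let us walk through the structures slowly, before any number comes in. On the reactant side stands `C[NH:3][CH:4](C)[NH2:1]`. Its C4 carries a methyl group, the amino nitrogen N1 and the nitrogen N3, and N3 carries a methyl group of its own and the hydrogen H3. Its partner is `[H]/[N:8]=[N:9]\[H]`, with a double bond between N8 and N9 and one hydrogen on each of these two nitrogens. On the product side stand `C/[CH:4]=[N:3]/C`, where N3 and C4 are joined by a double bond, and `[NH2:8][NH:9][NH2:1]`, a chain of the three nitrogens N8, N9 and N1.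

Now compare the two sides, bond by bond. Two bonds form: N8-H3 and N9-N1. Two bonds break: N3-H3 and C4-N1. C4-N3 rises to a double bond, and N9-N8 drops to a single bond. Those are all six links of the ring. H3 moves from N3 to N8, and N1 moves from C4 to N9. The two methyl groups stay on N3 and C4, and the hydrogens that N8 and N9 already carry stay where they are.

The drawings leave some things open. Where along the path does the transition state lie, and how high is it? And do the bonds change together, or one after the other?

We need two conventions to follow the path. What follows is electronic energy at B3LYP-D3(BJ)/def2-SVP in the gas phase wherever nothing else is named, with each barrier counted from the complex of the two partners. The bond orders are of Wiberg's kind, in the IAO basis.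

Look now at H3 between N3 and N8, and at N1 between C4 and N9. At 50% of the stretch of the path in which the bonds change the electronic energy at B3LYP-D3(BJ)/def2-SVP in the gas phase is 55.8 kcal/mol above the complex of the two partners, with N8-H3 at 1.21 Å (bond order 0.53), N9-N1 at 1.79 Å (0.61), N3-H3 at 1.41 Å (0.38), C4-N1 at 1.70 Å (0.68).

Take the first question, the top of the climb. The transition state lies at 52% of the stretch of the path in which the bonds change, and judged by how far the bond changes have come, the transition state is central. For the climb to it, the calculation gives a barrier in electronic energy above the complex of the two partners at B3LYP-D3(BJ)/def2-SVP in the gas phase that comes to 55.9 kcal/mol, alongside a barrier in electronic energy above the complex of the two partners at ωB97M-V/def2-TZVP//B3LYP-D3(BJ)/def2-SVP in the gas phase that comes to 64.8 kcal/mol.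

Then the second question, on the order of the bonds. Begin with the two bonds to H3. Along the path N3-H3 and N8-H3 change together. The new bond to N1 comes next. Along the path N9-N1 and N8-H3 change together.

What about C4-N1, the bond that N1 has to give up? At the transition state, N3-H3 is further along than C4-N1.

Now go on past the transition state, and look at what is left of the old links from H3 to N3 and from N1 to C4. At 99% of the stretch of the path in which the bonds change the electronic energy at B3LYP-D3(BJ)/def2-SVP in the gas phase is 26.7 kcal/mol above the complex of the two partners, with N8-H3 at 1.03 Å (bond order 0.84), N9-N1 at 1.44 Å (0.99), N3-H3 at 1.91 Å (0.08), C4-N1 at 2.26 Å (0.12). The point at 99% of that stretch is not the path's end: its energy stands 16.0 kcal/mol above the minimum at the product end of the path. Last comes a reaction energy in electronic energy between the minima at the two ends of the path at B3LYP-D3(BJ)/def2-SVP in the gas phase that comes to 10.7 kcal/mol.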